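The question is how high the barrier of the step `Cc1ccc[n:1]c1.C=C[CH2:2][Cl:8]>>C=C[CH2:2][n+:1]1cccc(C)c1.[Cl-:8]` stands and what its transition state looks like.

Seeing the structures, the forecaster thought that the vinyl group next to C2 would be the decisive feature. The forecaster reasoned that a p orbital developing at C2 in a trigonal transition state should spread into the double bond, and that this should lower the barrier markedly against a saturated primary chloride. The methyl group on the ring should raise the nucleophilicity of N1 slightly and take a little more off the barrier. The barrier in free energy should still carry the entropic cost of bringing two molecules together. For the geometry one would expect a rather symmetric arrangement in bond-order terms. The bond C2-Cl8 should be clearly stretched from its reactant length, and N1-C2 should still be long. The forecaster reasoned that an ion pair made from neutrals would be uphill in enthalpy before solvation and entropy were counted, and it concluded that the transition state would be central.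

The step drawn here, read from left to right, is a Menshutkin-type alkylation of an azine at nitrogen by an alkyl halide.

Partner A is `Cc1ccc[n:1]c1`, which bears N1, and partner B is `C=C[CH2:2][Cl:8]`, which bears C2 and Cl8. Partner A is a six-membered ring with N1 as its one nitrogen and a methyl group on a ring carbon meta to N1. In partner B, C2 is a methylene carbon that bears Cl8 on one side and a vinyl group on the other. One bond forms, N1-C2, and one breaks, C2-Cl8. On the right of the arrow N1 carries a formal positive charge in the ring, and chloride leaves as an anion.

The frontier orbitals of the separate partners come next. The calculation places the HOMO of partner A at -7.2 eV at B3LYP-D3(BJ)/ma-def2-SVP (with p functions on hydrogen) and the LUMO of partner B at -1.0 eV at B3LYP-D3(BJ)/ma-def2-SVP (with p functions on hydrogen). The gap from the HOMO of partner A to the LUMO of partner B at B3LYP-D3(BJ)/ma-def2-SVP (with p functions on hydrogen), 6.2 eV, is smaller than the gap from the HOMO of partner B to the LUMO of partner A at B3LYP-D3(BJ)/ma-def2-SVP (with p functions on hydrogen), 6.5 eV.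

Now the geometry. The path opens with C2-Cl8 measuring 1.85 Å at the reactant end of the path. The optimised transition state has C2-Cl8 measuring 2.36 Å at the transition state. The forecast of 2.32 Å for C2-Cl8 is 0.04 Å shorter than the calculated value and counts as a hit. For the new bond on the nitrogen side, the calculation has N1-C2 measuring 1.49 Å at the product end of the path. The transition state stands at N1-C2 measuring 2.32 Å at the transition state. The forecast of 2.10 Å for N1-C2 is 0.22 Å shorter than the calculated value.

Bond orders and charges are the next measure. The charges are IAO charges and the bond orders are of Wiberg's kind, in the IAO basis, at B3LYP-D3(BJ)/ma-def2-SVP (with p functions on hydrogen). The saddle structure carries an N1-C2 bond order of 0.23 at the transition state and a C2-Cl8 bond order of 0.44. N1-C2 has made 24% of its change in bond order, and C2-Cl8 has made 53% of its change in bond order. In bond-order terms the structure is less symmetric than the forecaster expected. On average the two forming and breaking bonds stand at 39% of their change in bond order. The same structure has a synchronicity of 0.63 at the transition state. On the look of this structure, the blind forecast that the transition state would be central does not hold: the transition state is early. Along the path N1-C2 lags behind C2-Cl8.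

Where has the charge gone at this point? The chlorine atom goes from a charge of -0.19 e on Cl8 at the reactant end of the path to a charge of -0.63 e on Cl8 at the transition state. The nitrogen atom goes from a charge of -0.33 e on N1 at the reactant end of the path to a charge of -0.21 e on N1 at the transition state. Counted by molecule, partner A has given up 0.20 e of charge at the transition state, and partner B has taken up 0.20 e of charge at the transition state.

That leaves the energy of the step. Energies are given in free energy (harmonic, 1 atm) at ωB97X-D/def2-TZVP//B3LYP-D3(BJ)/ma-def2-SVP (with p functions on hydrogen) in a conductor-like polarizable continuum model of acetonitrile, unless something else is named, and a barrier is counted from the separated molecules; the geometries were optimised in that medium too. Reaching the transition state costs each partner a distortion. The electronic distortion energy of partner A at B3LYP-D3(BJ)/ma-def2-SVP (with p functions on hydrogen) in a conductor-like polarizable continuum model of acetonitrile, 0.2 kcal/mol, is smaller than that of partner B, 14.8 kcal/mol. The 0.2 kcal/mol of electronic energy to distort partner A, the 14.8 kcal/mol of electronic energy to distort partner B and the electronic interaction energy of -7.4 kcal/mol between them add up to the barrier of 7.6 kcal/mol in electronic energy above the separated molecules at B3LYP-D3(BJ)/ma-def2-SVP (with p functions on hydrogen) in a conductor-like polarizable continuum model of acetonitrile. The step as a whole has a reaction energy of -8.6 kcal/mol in free energy (harmonic, 1 atm) between the separate, relaxed molecules of the two sides at ωB97X-D/def2-TZVP//B3LYP-D3(BJ)/ma-def2-SVP (with p functions on hydrogen) in a conductor-like polarizable continuum model of acetonitrile.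

The last question is the height of the barrier itself. On the geometries optimised at B3LYP-D3(BJ)/ma-def2-SVP (with p functions on hydrogen), the saddle point's and those of the minima on both sides, the barrier in free energy (harmonic, 1 atm) above the separated molecules in a conductor-like polarizable continuum model of acetonitrile comes to 18.3 kcal/mol at B3LYP-D3(BJ)/ma-def2-SVP (with p functions on hydrogen), 21.2 kcal/mol at B3LYP-D3(BJ)/def2-TZVP, 28.4 kcal/mol at M06-2X/def2-TZVP, 27.3 kcal/mol at ωB97M-V/def2-TZVP and 27.1 kcal/mol at ωB97X-D/def2-TZVP. The blind forecast of 22.0 kcal/mol for the barrier in free energy (harmonic, 1 atm) above the separated molecules at ωB97X-D/def2-TZVP//B3LYP-D3(BJ)/ma-def2-SVP (with p functions on hydrogen) in a conductor-like polarizable continuum model of acetonitrile lies 5.1 kcal/mol under the calculated value.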